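The step `C[C:5]#[N+:2][N-:1]/[C:10](C)=[C:4](/C1OCCO1)[CH3:7]>>C/[CH:5]=[N:2]/[N:1]=[C:10](/C)[C:4](C1OCCO1)=[CH2:7]` makes one bond, H7-C5, and breaks one, H7-C7. The step drawn here, read from left to right, is a [1,6] shift of hydrogen from a methyl group, cis to the dipole on the far carbon of the vinyl group, to the nitrile carbon of an N-vinyl nitrile imine, giving an azine. This shift is one of two rival steps of this nitrile imine, and this calculation does not show it to beat the other, ring closure to a 4H-pyrazole.

What does the reactant carry at its reacting atoms? C5 bears a methyl group and is triple-bonded to N2, which has the formal positive charge. N1 has the formal negative charge and is bonded to C10. C10 bears a further methyl group and is double-bonded to C4. C4 holds C7, the methyl carbon that bears H7, and also a ring carbon lying between the two oxygens of a five-membered ring of three carbons and two oxygens.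

What is different in the product? H7 has passed from C7 to C5, and C5 holds this hydrogen beside its methyl group. N2-C5 is a triple bond in the reactant and a double bond in the product. C10-N1 rises to a double bond. C4-C10 drops to a single bond. C7-C4 rises to a double bond, and C7 is a methylene end with two hydrogens. The product carries no formal charge on any atom.

The level is B3LYP-D3(BJ)/def2-SVP throughout, and the kind of energy is electronic; barriers are heights above the reactant at its lowest located minimum; nothing was optimised in a solvent model: the gas-phase geometries are kept, and the energy in such a model is computed on them as they are.

In the gas phase this step's barrier is 21.9 kcal/mol; in a conductor-like polarizable continuum model of acetonitrile it is 21.2 kcal/mol: the change of medium shifts the barrier by -0.7 kcal/mol.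

In the class as counted, 99 steps, the median shift of the barrier is -0.7 kcal/mol; eight of ten lie between -1.1 kcal/mol and -0.3 kcal/mol; this step, itself counted, lies within that span.

If a further step of this class is in question, take 0.7 kcal/mol off its barrier in the gas phase to estimate the one in the conductor-like model of acetonitrile, plus or minus 0.4 kcal/mol, the farthest that the span runs from its median; what the margin covers is the shift's spread among the counted steps, not a model's error; more than half of the median shift is margin here (0.4 kcal/mol of 0.7 kcal/mol): the direction carries to a further step, the size much less so.

Put to this step, the rule gives 21.9 kcal/mol less 0.7 kcal/mol, or 21.2 kcal/mol: to the tenth the barrier computed in the conductor-like model of acetonitrile; without the 0.7 kcal/mol of the rule the gap is 0.7 kcal/mol.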